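`[NH:3]([C:6](=[O:5])C(C)(c1cccc(c1)C(F)(F)F)C)[c:2]1[cH:4]cc(c(Cl)c1)N1CCC(CC1)N1CCCCC1`
`[O:10]=[C:9]([NH:7][c:12]1[n:8]c2nc(C)ncc2cc1-c1c(cccc1Cl)Cl)[CH2:13]SCC`

Beside the carbonyl carbon C6 sits a quaternary carbon carrying methyl groups and a benzene ring with a trifluoromethyl group, and on N3 sit H3 and a chlorinated benzene ring entered at C2: that is `[NH:3]([C:6](=[O:5])C(C)(c1cccc(c1)C(F)(F)F)C)[c:2]1[cH:4]cc(c(Cl)c1)N1CCC(CC1)N1CCCCC1`, compound P. Beside the carbonyl carbon C9 sits the methylene carbon C13 with its ethylthio group, and on N7 sit H7 and the ring carbon C12 of a fused ring system: that is `[O:10]=[C:9]([NH:7][c:12]1[n:8]c2nc(C)ncc2cc1-c1c(cccc1Cl)Cl)[CH2:13]SCC`, compound Q.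

What do the pair share? The step, each time, is a rotation around the bond from carbon to nitrogen in an N-aryl amide. Each drawing puts a carbonyl, a nitrogen with its hydrogen, and an aromatic ring around the axis. The neighbours differ: a fully substituted carbon stands on the carbonyl in compound P and a methylene in compound Q, while C12 carries the ring nitrogen N8 on one side and, on the other, a ring carbon bearing a dichlorophenyl group. OrbMol v2 (a neural network potential) yielded the coordinates and energies.

Follow the motion through the first drawing. The side of O5 of compound P is held by C2 in the form it leaves and by H3 in the form it reaches. In the form it leaves the torsion O5-C6-N3-H3 of compound P is about 175°, at the saddle point 64°, in the form it reaches about -5°. The torsion angle O5-C6-N3-C2 of compound P reads -67° in the transition state, against about 0° in the form it leaves and about -175° in the form it reaches. At the transition state both groups on N3 of compound P lean toward O5, one on each face of the carbonyl plane. What happens along the axis? In the form it leaves C6-N3 of compound P is 1.36 Å, at the saddle point 1.45 Å, in the form it reaches 1.37 Å. In the form it leaves C6-O5 of compound P is 1.21 Å, at the saddle point 1.20 Å, in the form it reaches 1.22 Å. And at the nitrogen? In the form it leaves the total of the bond angles around N3 of compound P is 360°, at the transition state about 340°, in the form it reaches 360°. Does the ring on N3 stay put? The group joined through N3-C2 of compound P turns as well: in the form it leaves the departure from flat about N3-C2 of compound P is about 10°, at the transition state about 15°, in the form it reaches about 80°.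

What does that motion cost? Gas-phase electronic energy is meant, measured from the first minimum. The computation yields a barrier of 16.6 kcal/mol for compound P. Each barrier comes from one starting conformer only. The end of compound P lies at 0.7 kcal/mol against the start, which counts as level. OrbMol v2 approximates ωB97M-V/def2-TZVPD.

Now take the second drawing. In the form it leaves H7 of compound Q stands on the side of O10, and in the form it reaches C12 does. The dihedral angle O10-C9-N7-H7 of compound Q goes from about 10° in the form it leaves to 127° in the transition structure and to about 170° in the form it reaches. At the saddle point the torsion angle O10-C9-N7-C12 of compound Q comes to -88°; it is about -165° in the form it leaves and about -5° in the form it reaches. C9-N7 of compound Q moves from 1.40 Å through 1.45 Å in the transition structure to 1.40 Å. C9-O10 of compound Q moves from 1.21 Å through 1.19 Å at the saddle point to 1.20 Å. The angle sum at N7 of compound Q is 360° in the form it leaves, about 350° in the transition state and 360° in the form it reaches. What else moves? The group joined through C13-C9 of compound Q turns as well. N7-C12 of compound Q turns as well on the way: the twist about N7-C12 (zero when flat) of compound Q goes from about 15° in the form it leaves to about 5° at the saddle and to about 20° in the form it reaches.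

Here you read an 8.5 kcal/mol barrier for compound Q and 3.9 kcal/mol for the reverse step of compound Q. The second minimum of compound Q sits 4.6 kcal/mol above the first. One way over the top was located for each molecule, and more may exist. Now lay the energies of the pair together. From compound Q to compound P the barrier goes up by 8.1 kcal/mol. Keep both drawings in view as you read that figure, from the quaternary carbon on C6 and the methylene on C9 out to the far rings. These molecules differ in more than the groups next to the axis.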